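The cyanomethyl member: `N#CC/C=[C:8]1/[CH2:9][C:5](=O)[O:1]1>>N#CCC=[C:8]=[O:1].O=[C:5]=[CH2:9]`. The trifluoromethoxy member: `O=[C:5]1[CH2:9]/[C:8](=C/OC(F)(F)F)[O:1]1>>O=[C:5]=[CH2:9].FC(F)(F)OC=[C:8]=[O:1]`. Taken from left to right as drawn, the one reaction is a [2+2] cycloreversion of a 4-alkylidene beta-lactone to two ketenes and so is the other.

Both members have the same ring on the left-hand side: a four-membered ring of O1, C5, C9 and C8, in which C5 carries a carbonyl oxygen, C9 is a methylene carbon, and C8 is joined by an exocyclic double bond to a carbon with one hydrogen. Each right-hand side holds two separate molecules, and one of them is the same in both members: the unsubstituted ketene, made of C5, its oxygen and C9. The other ketene holds C8, O1 and the exocyclic carbon with its group. C9-C8 and C5-O1 are lost on the right-hand side, and the ring with them; C9-C5 and O1-C8 each rise to a double bond. The changed group is a cyanomethyl group in the cyanomethyl member, bound through its methylene carbon, and a trifluoromethoxy group in the trifluoromethoxy member, bound through its oxygen. On the left-hand side it sits on the exocyclic carbon, one atom away from C8 and outside the ring; on the right-hand side it sits on that same carbon, now the terminal carbon of the substituted ketene, again one atom away from C8.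

Which member has the lower, that is the more negative, reaction energy is said only for differences above 1.0 kcal/mol; for both members the reaction energy is taken between the separate, relaxed molecules of the two sides, right-hand side less left-hand side; the reaction energies compared are electronic ones, for the gas phase; structures are not part of the comparison: reactants and products are those optimised at B3LYP-D3(BJ)/def2-SVP for both levels. At B3LYP-D3(BJ)/def2-SVP the reaction energy of the cyanomethyl member is 29.8 kcal/mol and that of the trifluoromethoxy member 34.7 kcal/mol: a difference of 4.9 kcal/mol, and the cyanomethyl member lies lower. For the reaction energy at ωB97M-V/def2-TZVP the calculation returns 29.7 kcal/mol for the cyanomethyl member and 34.5 kcal/mol for the trifluoromethoxy member; the difference comes to 4.8 kcal/mol, and the lower value belongs to the cyanomethyl member. On paper, the trifluoromethoxy member's reaction forwards and the cyanomethyl member's backwards add up to an exchange, whose energy is the trifluoromethoxy member's reaction energy less the cyanomethyl member's. Putting ωB97M-V/def2-TZVP in place of B3LYP-D3(BJ)/def2-SVP shifts the cyanomethyl member's reaction energy by -0.1 kcal/mol and the trifluoromethoxy member's by -0.2 kcal/mol: the difference goes from +4.9 kcal/mol to +4.8 kcal/mol, a change of 0.1 kcal/mol. In this class, where 39 pairs of 40 reactions are counted, a reaction energy shifts by 0.3 kcal/mol in the median, a difference by 0.3 kcal/mol (sizes only); eight in ten differences change by 0.7 kcal/mol at most; of 33 pairs with a lower member at B3LYP-D3(BJ)/def2-SVP, that member is still the lower at ωB97M-V/def2-TZVP in 32, the other one in none, and the call is too close in 1; that count includes this pair. Given a further pair from this class, the difference at B3LYP-D3(BJ)/def2-SVP serves as the estimate at ωB97M-V/def2-TZVP, to within 0.7 kcal/mol eight times out of ten; of the 33 ranked pairs the ranking survives in 32; single reaction energies are shifted no more than differences in this class: 0.3 kcal/mol against 0.3 kcal/mol in the median; whether either level is right in itself, these counts do not say. This pair's own difference changes by 0.1 kcal/mol between the two settings, within the rule's 0.7 kcal/mol; the ranking is the same both times: the cyanomethyl member lies lower at B3LYP-D3(BJ)/def2-SVP and at ωB97M-V/def2-TZVP.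

How often such an estimate holds was counted on some computed cases of the class; for further cases it may hold less often.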